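The drawing, `N[C:1]1=[C:7](N)C[O:4][C:8]1=[O:2]>>N[C:1](=[C:8]=[O:2])[C:7]1(N)C[O:4]1`, puts an amino group on each alkene carbon, C1 and C7, with the carbonyl carbon C8 next to C1 and a methylene group next to C7. The bonds that change in this step: a carbon-oxygen bond forms, a carbon-oxygen bond breaks, a carbon-carbon single bond becomes a double bond and a carbon-carbon double bond becomes a single bond; the members of its class, steps that start from one molecule, drawn from two public data sets and recomputed here, share this pattern. The class takes in which changing bonds share an atom and leaves out all else in a structure; in size the members go up to 10 non-hydrogen atoms.

The reactant `N[C:7]1=[C:1](N)[C:8](=[O:2])[O:4]C1` is a five-membered lactone, a cyclic ester. Its ring runs from C1 to C7, on to the methylene carbon, then O4, then C8 and back to C1. C8 carries the carbonyl oxygen O2 and the ring oxygen O4, and O4 links C8 to the methylene carbon. C1 and C7 share the ring's double bond.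

In the step, O4 changes partner: C8-O4 breaks and C7-O4 forms. C1-C7 drops to a single bond, and C8-C1 rises to a double bond. At the transition state four of the five labelled atoms form a ring, and the other labelled atom lies outside it.

The product `N[C:1](=[C:8]=[O:2])[C:7]1(N)C[O:4]1` has two new features: an epoxide, the three-membered ring of C7, O4 and the methylene carbon, and a ketene, with C8 double-bonded to both C1 and O2. C7 now bears its amino group, O4, the methylene carbon and C1. C1 bears its amino group, C7 and the double bond to C8, and C8 has just C1 and O2 as neighbours.

Both barriers count from the minimum at the reactant end of the path, at B3LYP-D3(BJ)/def2-SVP, with geometries and harmonic frequencies of that level, as an ideal gas at 298.15 K and 1 atm; in this class one molecule passes through the saddle point. The Gibbs free energy of activation is the electronic barrier plus the changes in zero-point energy and thermal enthalpy, plus the entropy term, which is minus the temperature times the change in entropy. In free energy the barrier of this step reads 64.1 kcal/mol, in electronic energy 66.7 kcal/mol: they differ by the correction, -2.6 kcal/mol. Taken alone the entropy term amounts to -0.4 kcal/mol; with one molecule, translation is kept and rotation nearly so, and what changes is vibration. Over 284 counted steps of the class: a median correction of -2.2 kcal/mol, -3.3 kcal/mol to -0.7 kcal/mol for four in five; this step's correction lies inside that range. With 2.2 kcal/mol taken off, the electronic barrier met the barrier in free energy within 1.5 kcal/mol in at least four of five counted steps; the same serves for a further step of the class. What the median correction gives here, 64.5 kcal/mol, misses the computed 64.1 kcal/mol by 0.4 kcal/mol: inside the margin.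

How often such an estimate holds was counted on some computed cases of the class; for further cases it may hold less often.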